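`CC(C)(C)[S@:3]([S:4][CH3:5])=[O:6]>>[CH2:5]=[S:4].CC(C)(C)[S:3][OH:6]`

`N#CC[S@:3]([S:4][CH3:5])=[O:6]>>[CH2:5]=[S:4].N#CC[S:3][OH:6]`

As drawn, from left to right, either reaction is a syn elimination of a thiosulfinate over five centres, giving a thiocarbonyl compound and a sulfenic acid.

In both reactions the reacting atoms are H5, C5, S4, S3 and O6, and at the transition state they form a ring of five atoms. Each reactant is a thiosulfinate: S3 carries O6 and is joined to S4, and S4 carries a methyl group whose carbon is C5 and which holds H5. In the same step, H5-O6 forms, H5-C5 breaks and S4-S3 breaks, while C5-S4 rises to a double bond and S3-O6 drops to a single bond. The one group changed is the substituent on S3: a tert-butyl group in the tert-butyl member, a cyanomethyl group in the cyanomethyl member. It stands directly on S3, an atom at which a bond breaks, and its own bond to S3 is drawn alike on both sides. Both members give the same thiocarbonyl compound, with C5 doubly bonded to S4. The sulfenic acid keeps the changed group on S3, joined to O6, which now bears the former H5.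

Which barrier is the lower is said only for gaps over 1.0 kcal/mol; a barrier means, for both members, the height above the reactant at its lowest located minimum; both levels use one set of geometries, optimised at B3LYP-D3(BJ)/def2-SVP; every barrier below is an electronic energy in the gas phase.

The tert-butyl member's barrier stands at 26.1 kcal/mol and the cyanomethyl member's at 27.6 kcal/mol at M06-2X/def2-TZVP; the gap is 1.5 kcal/mol, and the lower barrier is the tert-butyl member's.

At ωB97M-V/def2-TZVP one finds a barrier of 28.2 kcal/mol for the tert-butyl member and of 29.5 kcal/mol for the cyanomethyl member; between the two lies a gap of 1.3 kcal/mol, the tert-butyl member being the lower.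

The tert-butyl member's barrier moves by +2.1 kcal/mol from M06-2X/def2-TZVP to ωB97M-V/def2-TZVP, the cyanomethyl member's by +1.9 kcal/mol; the cyanomethyl member's barrier less the tert-butyl member's makes a gap of +1.5 kcal/mol before the change and of +1.3 kcal/mol after, a move of 0.2 kcal/mol.

Over 64 counted pairs, made of 51 reactions of this class, a single barrier moves by a median of 2.1 kcal/mol, the gap of a pair by a median of 0.2 kcal/mol, signs left aside; eight of ten gaps stay within 0.3 kcal/mol; of the 35 pairs whose gap is called at M06-2X/def2-TZVP, the order at ωB97M-V/def2-TZVP is the same in 33, the reverse in none and too close to call in 2; this pair is one of those counted.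

Should a further pair of this class come up, take the gap at M06-2X/def2-TZVP as the estimate of the gap at ωB97M-V/def2-TZVP, usually to within 0.3 kcal/mol; a barrier by itself moves by 2.1 kcal/mol in the median, at least twice as far as a gap (0.2 kcal/mol); how true either level is lies outside these numbers.

This pair's gap moves by 0.2 kcal/mol, within the allowance of 0.3 kcal/mol; the tert-butyl member has the lower barrier at M06-2X/def2-TZVP and at ωB97M-V/def2-TZVP alike: the order holds.

How often such an estimate holds was counted on some computed cases of the class; for further cases it may hold less often.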